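What does a methoxy group on the end of a diene do to its ring closure with an aldehyde?

Start with the drawing, here for the methoxy member: `CO/[CH:6]=[CH:4]/[CH:7]=[CH2:8].c1cncc(C[CH:9]=[O:1])c1>>CO[C@H:6]1[CH:4]=[CH:7][CH2:8][C@@H:9](Cc2cccnc2)[O:1]1`. The aldehyde `[O:1]=[CH:9]Cc1cccnc1` brings C9 and O1, and C9 carries a pyridylmethyl group. The diene `[CH2:8]=[CH:7]/[CH:4]=[CH:6]/OC` brings C6, C4, C7 and C8. The methoxy group sits on C6, an atom that gains a bond to O1. The hydrogen member uses the diene `[CH2:8]=[CH:7][CH:4]=[CH2:6]` with the same aldehyde, and C6 there carries hydrogen in place of the methoxy group. Two bonds form, C8-C9 and C6-O1, so a ring of six atoms closes. In the drawing, C9-O1, C8-C7 and C4-C6 each drop to a single bond, and C7-C4 rises to a double bond.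

From these structures alone, what should the group do? The forecaster expected the methoxy group on C6 to push electron density through the diene toward C8 and its new bond to C9. The forecaster reasoned that the oxygen lone pair would also stabilize positive character at C6. The hydrogen member should have none of this help. The forecaster concluded that the methoxy member would have the lower barrier and guessed a size for the gap.

The setting, unless another is named: electronic energy, ωB97M-V/def2-TZVP//B3LYP-D3(BJ)/def2-SVP, the gas phase, with a barrier measured from the separated molecules. The blind forecast that the methoxy member would have the lower barrier holds: the barrier in electronic energy above the separated molecules at ωB97M-V/def2-TZVP//B3LYP-D3(BJ)/def2-SVP in the gas phase for the hydrogen member, 24.1 kcal/mol, is higher than that for the methoxy member, 16.8 kcal/mol. In the calculation, the barrier in electronic energy above the separated molecules at ωB97M-V/def2-TZVP//B3LYP-D3(BJ)/def2-SVP in the gas phase of the methoxy member lies 7.3 kcal/mol below that of the hydrogen member. On the size of that gap, the blind forecast of 5.0 kcal/mol for the gap by which the methoxy member would lie below the other, both barriers taken in electronic energy above the separated molecules at ωB97M-V/def2-TZVP//B3LYP-D3(BJ)/def2-SVP in the gas phase, came out 2.3 kcal/mol too small. The same two transition states have a second pair of barriers: the barrier in electronic energy above the separated molecules at B3LYP-D3(BJ)/def2-SVP in the gas phase for the hydrogen member, 18.6 kcal/mol, is higher than that for the methoxy member, 11.8 kcal/mol.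

Now look at each transition state, where the reacting atoms form a ring of six atoms, endo in both members. By bond order is meant the Wiberg bond order in the IAO basis, at B3LYP-D3(BJ)/def2-SVP. The methoxy group stands on C6. The bond to ask about next is C6-O1. Here the share of its change in bond order that C6-O1 has made at the transition state of the methoxy member, 25%, is smaller than that at the transition state of the hydrogen member, 37%. Within the methoxy member, at the transition state of the methoxy member, C6-O1 is less advanced than C8-C9.

The other forming bond is C8-C9. The two members are about the same in the mean share of their change in bond order that the two forming bonds have made and the share of its change in bond order that C8-C9 has made, all at the transition state. For how evenly the two forming bonds change, the synchronicity at the transition state of the methoxy member, 0.66, is smaller than that at the transition state of the hydrogen member, 0.88. At the end of the step, the reaction energy in electronic energy between the separate, relaxed molecules of the two sides at ωB97M-V/def2-TZVP//B3LYP-D3(BJ)/def2-SVP in the gas phase for the methoxy member, -30.7 kcal/mol, is lower than that for the hydrogen member, -29.0 kcal/mol.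

Does the barrier go along with the share of its change that C6-O1 has made at the transition state?

In this pair the lower barrier in electronic energy above the separated molecules at ωB97M-V/def2-TZVP//B3LYP-D3(BJ)/def2-SVP in the gas phase goes with the smaller share of its change in bond order that C6-O1 has made at the transition state.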